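The forecaster's first thought on seeing the structures was that the acetyl group would walk across the double bond. I follow that thought, one step at a time.

I start with what is drawn. The reactant is `C[C:4](=O)/[C:2]([OH:1])=[C:5](\C)N`. C2 carries the hydroxy oxygen O1 and the acetyl carbon C4. C5 carries a methyl group and an amino group. C2 and C5 are joined by a double bond. The product is `[H]/[O+:1]=[C-:2]\[C:5](C)(N)[C:4](C)=O`. There C4 sits on C5, and C2 keeps only O1 and C5 as heavy neighbours. So two bonds to the acetyl carbon are at stake. C2-C4 breaks. C4-C5 forms. No bond to hydrogen changes. C4, C2 and C5 make a ring of three atoms at the transition state.

Now the forecaster's reasoning. The forecaster reasoned that the amino group would push electron density into the double bond, so that C5 could attack the carbonyl carbon C4 in a bridged arrangement, but it mistook the polarity: the amino group's push makes C2 nucleophilic, not C5. It thought that the hydroxy group would steady the emerging divalent C2 with its lone pair. The forecaster argued that giving up a conjugated enol for a carbene should cost a great deal of energy. From that cost it expected the transition state to lie late and to look like the carbene. The forecaster pictured the new bond to C5 as a stretched single bond, and it expected the old bond to C2 to be the longer of the two. For the barrier, the forecaster assumed that the cost of the product plus the price of the bridged ring would set the height.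

I commit to that picture and turn to the calculation. Geometry comes before energy. The old bond starts from a C2-C4 distance of 1.47 Å at the reactant end of the path. The new bond ends at a C4-C5 distance of 1.55 Å at the product end of the path. In between, the saddle point shows lengths of 1.82 Å for C4-C5 and 1.91 Å for C2-C4 at the transition state. It carries a single imaginary frequency of 473i cm-1. Within that motion, C2-C4 makes up 66% of the stretching of the two forming and breaking bonds in the imaginary mode.

How far has each bond gone? A convention is needed here: by bond order is meant the Wiberg bond order in the IAO basis, by charge the IAO charge, at B3LYP-D3(BJ)/def2-SVP. The calculation gives C4-C5 with a bond order of 0.55 at the transition state and C2-C4 with a bond order of 0.44. As progress, C4-C5 stands at 59% of its change in bond order, and C2-C4 stands at 61% of its change in bond order. On the sequence, along the path C2-C4 and C4-C5 change together. The calculation also gives a synchronicity of 0.98 at the transition state. The two flanking bonds respond too. The saddle point has C2-O1 with a bond order of 1.31 at the transition state and C2-C5 with a bond order of 1.23.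

What about charge on the migrating carbon? The calculation puts a charge of 0.33 e on C4 at the reactant end of the path and a charge of 0.36 e on C4 at the transition state.

Now the energies. One more convention: what follows is electronic energy at M06-2X/def2-TZVP on geometries from B3LYP-D3(BJ)/def2-SVP in the gas phase wherever nothing else is named, with each barrier counted from the minimum at the reactant end of the path. For the product, the calculation gives a reaction energy of 50.6 kcal/mol in electronic energy between the minima at the two ends of the path at M06-2X/def2-TZVP//B3LYP-D3(BJ)/def2-SVP in the gas phase. For the climb, the same saddle point gives a barrier in electronic energy above the minimum at the reactant end of the path in the gas phase of 70.0 kcal/mol at B3LYP-D3(BJ)/def2-SVP, 67.0 kcal/mol at ωB97M-V/def2-TZVP and 68.4 kcal/mol at M06-2X/def2-TZVP.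

I go through the guesses one by one. On the new bond: the blind forecast of 1.85 Å for C4-C5 at the transition state came out 0.03 Å too long, which counts as a hit. On the old bond: the forecast of 2.05 Å for C2-C4 came out 0.14 Å too long, which counts as a hit. On the place of the saddle point along the path: the blind forecast that the transition state would be late does not hold: this is a central transition state. On the height: the blind forecast of 52.0 kcal/mol for the barrier in electronic energy above the minimum at the reactant end of the path at M06-2X/def2-TZVP//B3LYP-D3(BJ)/def2-SVP in the gas phase came out 16.4 kcal/mol too low.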